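Student: What happens in `[CH:5]#[N+:2][CH2-:6].CCOC[C:9]#[CH:8]>>CCOC[C:9]1=[CH:8][CH:5]=[N:2][CH2:6]1`, and how high is its barrier?

Tutor: Take the groups at the reacting atoms. In the nitrile ylide, N2 carries the positive formal charge and stands between C5, which bears one hydrogen, and C6, a methylene end with the negative formal charge. In the alkyne, C8 bears one hydrogen and C9 bears the ethoxymethyl group. The step drawn here, read from left to right, is a 1,3-dipolar cycloaddition of a nitrile ylide to an alkyne. Two bonds form, C5-C8 and C6-C9, and these join the two molecules. The product is a neutral five-membered ring of N2, C5, C8, C9 and C6. In it, C5 holds a double bond to N2 and a single bond to C8, C8 and C9 are joined by a double bond, and C6 is a methylene group between N2 and C9. Barriers from the separated molecules, in electronic energy, in the gas phase, on geometries optimised at B3LYP-D3(BJ)/def2-SVP. The barrier of this step: 6.4 kcal/mol at B3LYP-D3(BJ)/def2-SVP; 8.9 kcal/mol at ωB97M-V/def2-TZVP; the move, +2.5 kcal/mol. The class's own record, 143 steps computed alike: a median move of +2.8 kcal/mol, eight of ten from +2.2 kcal/mol to +3.5 kcal/mol: this step lies inside that span. For a next step computed alike expect the barrier at ωB97M-V/def2-TZVP within 0.7 kcal/mol of its barrier at B3LYP-D3(BJ)/def2-SVP plus the class's median: of the steps counted, eight of ten or more bear that out. Left as it stands, this step's 6.4 kcal/mol at B3LYP-D3(BJ)/def2-SVP lies 2.5 kcal/mol from its barrier at ωB97M-V/def2-TZVP; the class's median added gives a sum of 9.2 kcal/mol, 0.3 kcal/mol away: within the allowance. This step is itself among the 143 steps counted.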